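`C/[C:3](=[CH:9]/[C:7](C(F)(F)F)=[O:8])[O:4][C:1](=O)c1ccc(C#N)cc1`

C3 carries a methyl group, C7 carries a trifluoromethyl group, and C9 lies between them. O4 links C3 to C1, the carbonyl carbon of a benzoyl group with a cyano group on its ring. O8 is the carbonyl oxygen on C7. Drawn in full, the step is `C/[C:3](=[CH:9]/[C:7](C(F)(F)F)=[O:8])[O:4][C:1](=O)c1ccc(C#N)cc1>>C[C:3](/[CH:9]=[C:7](/C(F)(F)F)[O:8][C:1](=O)c1ccc(C#N)cc1)=[O:4]`.

As drawn, from left to right, this step is a 1,5-shift of an acyl group between the two oxygens of an enol ester of a 1,3-dicarbonyl compound.

Which bonds must change? O8-C1 forms and O4-C1 breaks. In the drawn structures, C3-O4 rises to a double bond and C7-C9 rises to a double bond. O8-C7 drops to a single bond and C9-C3 drops to a single bond.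

What would one guess from the structures alone? The forecaster reasoned that the cyano-bearing ring would make C1 a good electrophile. It thought that O8 would be a weak nucleophile, being the oxygen of a trifluoromethyl ketone. The forecaster expected partial charge separation with no solvent to help. It concluded that the activated ester should pull its estimate down somewhat.

And the energy of the two ends? The forecaster argued that a trifluoromethyl group would destabilise an adjacent carbonyl and sit comfortably on an oxygen-bearing alkene carbon. It reasoned that a methyl group would suit a ketone well. Moving the acyl group onto O8 should therefore be downhill.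

How high is the saddle point? The level is ωB97M-V/def2-TZVP//B3LYP-D3(BJ)/def2-SVP in the gas phase and the energies are given in electronic energy, unless something else is named; a barrier is counted from the reactant at its lowest located minimum. The calculation gives a 17.6 kcal/mol barrier in electronic energy above the reactant at its lowest located minimum at ωB97M-V/def2-TZVP//B3LYP-D3(BJ)/def2-SVP in the gas phase. The blind forecast of 29.0 kcal/mol for the barrier in electronic energy above the reactant at its lowest located minimum at ωB97M-V/def2-TZVP//B3LYP-D3(BJ)/def2-SVP in the gas phase lies 11.4 kcal/mol over the calculated value.

What does the kind of energy do to this height? With zero-point energy the climb is a 16.7 kcal/mol barrier in electronic energy with zero-point energy above the reactant at its lowest located minimum at ωB97M-V/def2-TZVP//B3LYP-D3(BJ)/def2-SVP in the gas phase. Going from electronic energy to electronic energy with zero-point energy at B3LYP-D3(BJ)/def2-SVP in the gas phase moves the barrier, counted from the reactant at its lowest located minimum, by 0.9 kcal/mol, which counts as about the same.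

The enthalpy of activation is the heat that must be taken up at constant pressure to carry the reactant to the saddle point. Next in line stands a 16.3 kcal/mol barrier in enthalpy above the reactant at its lowest located minimum at ωB97M-V/def2-TZVP//B3LYP-D3(BJ)/def2-SVP in the gas phase. Going from electronic energy to enthalpy at B3LYP-D3(BJ)/def2-SVP in the gas phase lowers the barrier, counted from the reactant at its lowest located minimum, by 1.3 kcal/mol.

Free energy then brings a 17.9 kcal/mol barrier in free energy (harmonic, 1 atm) above the reactant at its lowest located minimum at ωB97M-V/def2-TZVP//B3LYP-D3(BJ)/def2-SVP in the gas phase. Going from electronic energy to free energy (harmonic, 1 atm) at B3LYP-D3(BJ)/def2-SVP in the gas phase moves the barrier, counted from the reactant at its lowest located minimum, by 0.4 kcal/mol, which counts as about the same. The treatment of the low modes gives a 17.4 kcal/mol barrier in free energy (low modes after Grimme, 1 atm) above the reactant at its lowest located minimum at ωB97M-V/def2-TZVP//B3LYP-D3(BJ)/def2-SVP in the gas phase. Going from electronic energy to free energy (low modes after Grimme, 1 atm) at B3LYP-D3(BJ)/def2-SVP in the gas phase moves the barrier, counted from the reactant at its lowest located minimum, by 0.2 kcal/mol, which counts as about the same.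

The standard state remains. The harmonic treatment comes to a 17.9 kcal/mol barrier in free energy (harmonic, 1 M) above the reactant at its lowest located minimum at ωB97M-V/def2-TZVP//B3LYP-D3(BJ)/def2-SVP in the gas phase. The low-mode treatment comes to a 17.4 kcal/mol barrier in free energy (low modes after Grimme, 1 M) above the reactant at its lowest located minimum at ωB97M-V/def2-TZVP//B3LYP-D3(BJ)/def2-SVP in the gas phase.

Where does the step lead? The path has a reaction energy of 0.2 kcal/mol in electronic energy between the minima at the two ends of the path at B3LYP-D3(BJ)/def2-SVP in the gas phase. It also has a reaction energy of 0.0 kcal/mol in electronic energy between the minima at the two ends of the path at ωB97M-V/def2-TZVP//B3LYP-D3(BJ)/def2-SVP in the gas phase. The two sides have a reaction energy of 0.0 kcal/mol in electronic energy between the separate, relaxed molecules of the two sides at ωB97M-V/def2-TZVP//B3LYP-D3(BJ)/def2-SVP in the gas phase. The blind forecast of -3.0 kcal/mol for the reaction energy in electronic energy between the separate, relaxed molecules of the two sides at ωB97M-V/def2-TZVP//B3LYP-D3(BJ)/def2-SVP in the gas phase lies 3.0 kcal/mol under the calculated value.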